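Notes for later, this one is a single step. Bonds to make and break in `COC[C:6](c1ccoc1)=[O+:9][BH3-:7]>>COC[C@H:6](c1ccoc1)[O:9][BH2:7]`: H7-C6 forms and B7-H7 breaks. As drawn, from left to right, this step is a hydride shift from boron to carbon in the Lewis adduct of a borane and a carbonyl compound.

Start on the left and read the atoms off one by one. B7 carries three hydrogens, H7 among them, and one bond to O9. The drawing puts a formal minus charge on B7 and a formal plus charge on O9. O9 is double-bonded to C6, and C6 has no hydrogen on it yet. Besides O9, C6 carries two groups. One is a methoxymethyl group: a methylene carbon bonded to C6, then an ether oxygen, then a methyl group, which puts that ether oxygen two bonds from C6. The other group is a furan ring. Count it once: five ring atoms, four carbons and one oxygen. The ring carbon that holds the ring to the rest of the molecule has no bond to the ring oxygen; one ring carbon stands between the two.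

Now the change itself. H7 has to travel from B7 to C6. Both of those atoms are bonded to O9, so H7 moves between two neighbours of the same oxygen. C6-O9 drops to a single bond. B7-O9 is drawn as a single bond on both sides of the arrow.

Then the right side. C6 now has four neighbours: the former H7, O9, the methylene carbon and the ring carbon. All four are different, so C6 is a stereocentre, and the product is drawn with one specified configuration there. O9 links C6 to B7, and B7 keeps its two remaining hydrogens. The formal charges on B7 and O9 are gone, and every atom of the product is drawn neutral. The methoxymethyl group and the furan ring are drawn the same on both sides. One molecule goes to one molecule, with nothing added and nothing lost. At B3LYP-D3(BJ)/def2-SVP in the gas phase: electronic energies, counted from the minimum at the reactant end of the path; a bond's progress is the share made of its change in Wiberg bond order between the path's two ends. This step's barrier is 15.6 kcal/mol and its reaction energy -27.5 kcal/mol. The saddle point has H7-C6 at 1.96 Å (bond order 0.10) and B7-H7 at 1.25 Å (bond order 0.81). At the saddle point the two forming and breaking bonds have come 12% of their way on the mean; its class, 85 steps computed alike, has a median of 10%, with eight of ten from 4% to 14%: this step lies inside that span. These steps split at their median reaction energy, -37.5 kcal/mol: the more downhill half has its saddle points at a median of 12%, the other half at 10%: 2 points apart, the more downhill half the further along, but step by step the tie is weak (a correlation of -0.16 between reaction energy and progress; short of -0.50): in this class the two halves do not part clearly; this step is of the less downhill half. Over 116 classes computed alike the classes' saddle points lie at a median of 27% in the most downhill third of the classes, by their median reaction energies (-107.7 kcal/mol to -31.9 kcal/mol), of 40% in the middle third and of 51% in the third at the uphill end (-6.0 kcal/mol to +37.8 kcal/mol); this step's class, at -37.5 kcal/mol, stands in the first third; for related steps textbooks know this direction, the more downhill the earlier the saddle point, as the Hammond postulate; inside this step's own class, as said, the halves do not show it. In this step's class the bonds have come within 6 points of the class's median in eight of ten or more of the steps: so much to allow for on a next step of the class.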